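Start with the groups on the reacting atoms in `CC(=O)OC[C:7]([S:2][CH2:1][CH:6]=[CH2:4])=[CH2:9]>>CC(=O)OC[C:7](=[S:2])[CH2:9][CH2:4][CH:6]=[CH2:1]`: sulfur S2 is bonded to the allyl carbon C1 and to the alkene carbon C7, and C7 also carries an acetoxymethyl group. The step drawn here, read from left to right, is a Claisen-type [3,3]-sigmatropic rearrangement of an allyl vinyl or allyl aryl ether, sulfide or amine.

The left-hand molecule is a sulfide with two different carbon arms. One arm is the allyl chain: C1 is a methylene joined to S2 and to C6, C6 bears one hydrogen, and C4 is the methylene end of the C6-C4 double bond. The other arm is a vinyl unit: C7 is double-bonded to C9, a methylene end, so C7 holds no hydrogen. The acetate group is attached to C7 through a methylene that takes no part in the bond changes, and its carbonyl and ester oxygen stay untouched. C1, C4, C6 and C9 carry nothing but hydrogen beyond their chain bonds.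

In this step one carbon-carbon bond forms and one carbon-sulfur bond breaks. C9-C4 forms, joining the two methylene ends. S2-C1 breaks. C7-S2 rises to a double bond and C1-C6 rises to a double bond, while C9-C7 drops to a single bond and C6-C4 drops to a single bond. At the saddle point the six reacting atoms, S2, C7, C9, C4, C6 and C1, form a ring in a chair shape. The product is a thioketone with a terminal alkene at the end of its chain: S2 now bears C7 alone, C7 holds the acetoxymethyl group and C9, C9 and C4 are adjacent methylenes, and C1 is the new methylene end on C6.

Counted from the reactant at its lowest located minimum: electronic energies, gas phase, geometries from B3LYP-D3(BJ)/def2-SVP throughout. +1.9 kcal/mol: by so much this step's barrier moves from M06-2X/def2-TZVP, 23.6 kcal/mol, to ωB97M-V/def2-TZVP, 25.5 kcal/mol. For that change the class's median is -1.1 kcal/mol over 2,091 steps computed alike; eight of ten lie between -1.6 kcal/mol and -0.2 kcal/mol; this step lies over the upper end of that span. A next step of this class computed alike: its barrier at M06-2X/def2-TZVP plus the class's median, give or take 0.9 kcal/mol, is what to expect at ωB97M-V/def2-TZVP: it held in eight of ten or more of these steps. Held against this step: the sum, 22.5 kcal/mol, lies 3.0 kcal/mol from the barrier at ωB97M-V/def2-TZVP, 25.5 kcal/mol: outside the allowance.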